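One bond has to be made and two broken in `N#CC[CH2:3][C:8](=O)[N:2]=[N+:1]=[N-:9]>>N#CC[CH2:3][N:2]=[C:8]=O.[N:1]#[N:9]`: C3-N2 forms, while C3-C8 and N2-N1 break. As drawn, from left to right, this step is a Curtius rearrangement. The reactant, `N#CC[CH2:3][C:8](=O)[N:2]=[N+:1]=[N-:9]`, is an acyl azide. Its carbonyl carbon C8 is bonded to the oxygen, to the methylene carbon C3 and to N2, the inner end of the azide chain N2, N1, N9. As drawn, N1 carries the positive formal charge and N9 the negative one. C3 is joined to a second methylene carbon, which carries the cyano group. The product side holds two molecules. The first, `N#CC[CH2:3][N:2]=[C:8]=O`, is an isocyanate: C3 passes from C8 to N2, and C8-N2 rises to a double bond. The second, `[N:1]#[N:9]`, is dinitrogen, formed from N1 and N9, and N1-N9 rises to a triple bond.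

All energies are electronic energies in the gas phase; one set of geometries, optimised at B3LYP-D3(BJ)/def2-SVP, serves both levels; by reaction energy is meant the difference between the separate, relaxed molecules of the two sides. At B3LYP/def2-SVP this step's reaction energy is -44.9 kcal/mol; at B3LYP-D3(BJ)/def2-SVP it is -42.7 kcal/mol, a shift of +2.2 kcal/mol. Within the class, over 224 counted steps, the median shift is +3.2 kcal/mol, with eight of ten between +2.4 kcal/mol and +3.8 kcal/mol; this step is among those counted and lies under that span. As to a further step of the class, its reaction energy at B3LYP/def2-SVP plus 3.2 kcal/mol stands for the one at B3LYP-D3(BJ)/def2-SVP, with a margin of 0.8 kcal/mol, that span's farthest reach from its median; it is the shift's spread that the margin measures: how near either level comes to the true value is another matter. Worked on this step, -44.9 kcal/mol plus 3.2 kcal/mol makes -41.7 kcal/mol, against -42.7 kcal/mol at B3LYP-D3(BJ)/def2-SVP; the difference, 1.0 kcal/mol, is outside the margin. On the same geometries the more reliable ωB97M-V/def2-TZVP gives this step a reaction energy of -51.1 kcal/mol.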